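`[CH3:9][OH:3].COCC[C:8](C)=[O:2]`

On the alcohol side, C9 of methanol, `[CH3:9][OH:3]`, carries three hydrogens, H9 among them, together with O3, and it has no carbon neighbour; O3 carries H3. On the carbonyl side, C8 of the ketone `COCC[C:8](C)=[O:2]` carries a methyl group, a methylene group and O2, and that methylene group is joined through a second methylene group to a methoxy group. The ether oxygen of that methoxy group stands two methylene groups away from C8, and neither reactant holds a ring. The reaction as drawn is `[CH3:9][OH:3].COCC[C:8](C)=[O:2]>>[CH2:9]=[O:3].COCC[C@H:8](C)[OH:2]`. As drawn, from left to right, this step is an uncatalysed transfer of two hydrogens from an alcohol to a carbonyl group.

Both hydrogens that change places start on methanol, one on each of its two heavy atoms: H9 on C9 and H3 on O3. Both end on the ketone's carbonyl group, the former H9 on the carbonyl carbon C8 and the former H3 on the carbonyl oxygen O2. A hydrogen bound to carbon thus ends on carbon, and a hydrogen bound to oxygen ends on oxygen. Two bonds form, H9-C8 and H3-O2. Two bonds break, H9-C9 and O3-H3. C9-O3 rises to a double bond, and C8-O2 drops to a single bond. The products are formaldehyde, `[CH2:9]=[O:3]`, and the secondary alcohol `COCC[C@H:8](C)[OH:2]`. In formaldehyde, C9 keeps the two hydrogens that carry no label and has O3 as its only other neighbour. In the alcohol, C8 has four different neighbours: the former H9, O2, the methyl group and the methylene group of the chain. It is drawn with one defined configuration, and O2 now carries the former H3. C8 thus passes from three neighbours to four, and C9 passes from four neighbours to three. The methyl group on C8, the two methylene groups and the methoxy group pass from the ketone into the alcohol with their bonds unchanged.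

Counted from the complex of the two partners, the energies are electronic, at B3LYP-D3(BJ)/def2-SVP in the gas phase; how far a bond has come is measured by the share made of its change in Wiberg bond order from end to end of the path. 34.0 kcal/mol up to the saddle point, +11.0 kcal/mol from end to end of the path. The saddle point in numbers: H9-C8 1.35 Å (bond order 0.45), H3-O2 1.16 Å (bond order 0.47), H9-C9 1.33 Å (bond order 0.48) and O3-H3 1.22 Å (bond order 0.40). On the mean the four forming and breaking bonds have come 52% of their way at the saddle point; the 125 steps of its class computed alike show a median of 51%, eight of ten between 48% and 53%: this step lies at the upper edge of that span, within a point of its end. Of these steps the half with a reaction energy of +6.0 kcal/mol or under has its saddle points at a median of 50%, the other half at 52%: in this class the bonds have come less far at the saddle points of the less uphill steps; this step is of the more uphill half. Three classes computed alike, in the order of their median reaction energies, each with that median and with the median of how far the bonds have come at its saddle points: 65 steps of the kind a 1,5-electrocyclisation of a C-vinyl nitrile ylide: -42.9 kcal/mol, 25%; 166 steps of the kind a transfer of two hydrogens from an amine borane to a carbonyl group: -16.4 kcal/mol, 38%; this step's own class, 125 steps: +6.0 kcal/mol, 51%. In this step's class the bonds have come within 3 points of the class's median in eight of ten or more of the steps: so much to allow for on a next step of the class; less far the less uphill that next step is.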